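Student: How high is the barrier of this cycloaddition, and how does the number depend on the level that is named with it?

Tutor: Let us begin with the two molecules as drawn. The one partner is `CC(=O)[N-:2][N+:1](C)=[CH2:6]`. Its methylene carbon C6 is doubly bonded to N1, which carries a methyl group and a formal positive charge. N1 is bonded to N2, which carries the formal negative charge and an acetyl group. The reacting atoms of this partner are thus C6, N1 and N2, in a row, with the charges on neighbouring nitrogen atoms. The other partner is `C/[CH:3]=[CH:8]/[N+](=O)[O-]`. Here C3 bears a methyl group and C8 bears the nitro group, and the two carbons share a double bond.

Now the product, `CC(=O)[N:2]1[N:1](C)[CH2:6][C@H:3](C)[C@H:8]1[N+](=O)[O-]`. C6 is joined to C3 and N2 is joined to C8, so a ring of five atoms closes. Two bonds form: C6-C3 is a new bond, and N2-C8 is a new bond. C6-N1 drops to a single bond, and C3-C8 drops to a single bond as well. The formal charges on the nitrogen atoms are gone, the nitro group stays on C8 next to the acylated N2, and the methyl group stays on C3. The saddle point located for this step has the endo shape.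

Before any energy, one convention: barriers are counted from the separated molecules; unless something else is named they are given in electronic energy, in the gas phase, at B3LYP-D3(BJ)/def2-SVP. That level is also the one at which the saddle point and the minima on both sides were optimised; every other level is a single point on those structures.

What does the climb cost at the geometry's own level? The calculation finds a 0.3 kcal/mol barrier in electronic energy above the separated molecules at B3LYP-D3(BJ)/def2-SVP in the gas phase. And what is released when the ring has closed? Here comes a reaction energy of -45.5 kcal/mol in electronic energy between the separate, relaxed molecules of the two sides at B3LYP-D3(BJ)/def2-SVP in the gas phase.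

Keep the name of the method and exchange the basis set: what then? The same structures yield a 6.5 kcal/mol barrier in electronic energy above the separated molecules at B3LYP-D3(BJ)/def2-TZVP//B3LYP-D3(BJ)/def2-SVP in the gas phase. Set against B3LYP-D3(BJ)/def2-SVP, B3LYP-D3(BJ)/def2-TZVP//B3LYP-D3(BJ)/def2-SVP raises the barrier, counted from the separated molecules, by 6.2 kcal/mol, both in electronic energy in the gas phase. For the whole step this level has a reaction energy of -36.4 kcal/mol in electronic energy between the separate, relaxed molecules of the two sides at B3LYP-D3(BJ)/def2-TZVP//B3LYP-D3(BJ)/def2-SVP in the gas phase.

Next, go back to the basis set of the geometry and take another method. The result is a 4.0 kcal/mol barrier in electronic energy above the separated molecules at ωB97X-D/def2-SVP//B3LYP-D3(BJ)/def2-SVP in the gas phase. Set against B3LYP-D3(BJ)/def2-SVP, ωB97X-D/def2-SVP//B3LYP-D3(BJ)/def2-SVP raises the barrier, counted from the separated molecules, by 3.7 kcal/mol, both in electronic energy in the gas phase. With it comes a reaction energy of -54.2 kcal/mol in electronic energy between the separate, relaxed molecules of the two sides at ωB97X-D/def2-SVP//B3LYP-D3(BJ)/def2-SVP in the gas phase.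

One level remains, which differs from the geometry's own in both respects. There the single points come to an 8.9 kcal/mol barrier in electronic energy above the separated molecules at ωB97M-V/def2-TZVP//B3LYP-D3(BJ)/def2-SVP in the gas phase, and beside it stands a reaction energy of -47.7 kcal/mol in electronic energy between the separate, relaxed molecules of the two sides at ωB97M-V/def2-TZVP//B3LYP-D3(BJ)/def2-SVP in the gas phase. Set against B3LYP-D3(BJ)/def2-SVP, ωB97M-V/def2-TZVP//B3LYP-D3(BJ)/def2-SVP raises the barrier, counted from the separated molecules, by 8.5 kcal/mol, both in electronic energy in the gas phase.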